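Two hydroxyl groups flank the reacting atoms of `O[NH:5][CH2:4]O`: one sits on the carbon C4, the other on the nitrogen N5, and a single bond joins C4 to N5. C4 is a saturated carbon with four single bonds, to the oxygen of its hydroxyl group, to N5, to the named hydrogen H4 and to a second, unnamed hydrogen. N5 has three single bonds, to the oxygen of its own hydroxyl group, to C4 and to H5, its one hydrogen. Each of the two reacting heavy atoms carries an oxygen, and the chain is open, with no ring and no multiple bond in it. No atom bears a formal charge. The step as drawn takes this one molecule to two: `O[NH:5][CH2:4]O>>O/[N:5]=[CH:4]/O.[H][H]`. By its class are meant the steps of two public data sets, computed anew, that share its pattern of bonds formed, broken and changed in order between the same elements.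

The two hydrogens that react stand on neighbouring atoms, H4 on carbon and H5 on nitrogen. In this step C4-H4 breaks and N5-H5 breaks. H5-H4 forms, and the pair leaves as neutral dihydrogen. Both oxygen atoms keep their places on the two sides of the arrow. C4-N5 rises to a double bond, and that bond is what is new in the other product: C4 now bears one hydrogen and its hydroxyl group, N5 its hydroxyl group and no hydrogen, and the two hydroxyl groups are drawn on opposite sides of the double bond. At the saddle point the reacting atoms form a ring of four atoms: C4, N5, H5 and H4.

Geometries from B3LYP-D3(BJ)/def2-SVP; on them electronic energies in the gas phase, barriers from the minimum at the reactant end of the path. From B3LYP/def2-SVP to B3LYP-D3(BJ)/def2-SVP this step's barrier goes from 94.3 kcal/mol to 93.9 kcal/mol: by -0.4 kcal/mol. Among the 52 steps of its class computed alike the median move is -0.4 kcal/mol; between -0.8 kcal/mol and -0.1 kcal/mol lie eight of ten: this step lies inside that span. A small median move, -0.4 kcal/mol: what counts on a next step of this class computed alike is the allowance, 0.4 kcal/mol around the barrier at B3LYP/def2-SVP with the median added: it held in eight of ten or more of these steps. On this step itself 94.3 kcal/mol with the median added gives 93.9 kcal/mol, 0.0 kcal/mol from the 93.9 kcal/mol at B3LYP-D3(BJ)/def2-SVP: within that allowance; without the median added the miss is 0.4 kcal/mol; this step is itself among the 52 steps counted.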